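Two bonds have to be made in `C[C:7](C)=[N+:6]=[N-:8].C[C:5]#[C:1]c1cccnc1>>C[C:7]1(C)[N:6]=[N:8][C:5](C)=[C:1]1c1cccnc1`: C7-C1 and N8-C5. No bond has to be broken outright. C7-N6, drawn double in `C[C:7](C)=[N+:6]=[N-:8]`, drops to a single bond. C1-C5 is drawn triple in `C[C:5]#[C:1]c1cccnc1` and double in `C[C:5]1=[C:1](c2cccnc2)[C:7](C)(C)[N:6]=[N:8]1`. C1 carries the pyridine ring, C5 a methyl group and C7 two methyl groups. The step drawn here, read from left to right, is a 1,3-dipolar cycloaddition of a diazo compound to an alkyne.

Before believing any barrier for this step, a sceptic has to know where its geometries came from. The saddle point, at which the reacting atoms form a ring of five atoms, and the minima on both sides were optimised at B3LYP-D3(BJ)/def2-SVP. Every other level here is a single point on those geometries. Three questions are open. How far does the barrier differ from level to level? How high is it at each level? And what does the reaction energy come to at each? One convention has to stand before any number: energies are given in electronic energy at B3LYP-D3(BJ)/def2-SVP in the gas phase and a barrier is counted from the separated molecules, unless something else is named.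

The differences come first, one level at a time, each measured from the level of the geometry. The opening single point settles the matter for one functional: with B3LYP-D3(BJ)/def2-SVP as the reference, M06-2X/def2-TZVP//B3LYP-D3(BJ)/def2-SVP gives a barrier, counted from the separated molecules, that is 5.1 kcal/mol higher, in electronic energy in the gas phase. The same question put to a second functional has this answer: with B3LYP-D3(BJ)/def2-SVP as the reference, PBE0-D3(BJ)/def2-TZVP//B3LYP-D3(BJ)/def2-SVP gives a barrier, counted from the separated molecules, that is 1.2 kcal/mol higher, in electronic energy in the gas phase. A third functional remains to be asked, and with B3LYP-D3(BJ)/def2-SVP as the reference, ωB97M-V/def2-TZVP//B3LYP-D3(BJ)/def2-SVP gives a barrier, counted from the separated molecules, that is 2.9 kcal/mol higher, in electronic energy in the gas phase. The three single points so far share a basis set. The remaining one has a basis set of its own, and the question stays the same. For that level, with B3LYP-D3(BJ)/def2-SVP as the reference, ωB97X-D/6-311+G(d,p)//B3LYP-D3(BJ)/def2-SVP gives a barrier, counted from the separated molecules, that is 3.1 kcal/mol higher, in electronic energy in the gas phase.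

A difference still leaves the height itself unknown. How high, then, is the saddle point at each level? In the calculation, the barrier in electronic energy above the separated molecules in the gas phase, always with the saddle point and the minima on both sides as optimised at B3LYP-D3(BJ)/def2-SVP, comes to 9.6 kcal/mol at B3LYP-D3(BJ)/def2-SVP, 14.7 kcal/mol at M06-2X/def2-TZVP, 10.8 kcal/mol at PBE0-D3(BJ)/def2-TZVP, 12.5 kcal/mol at ωB97M-V/def2-TZVP and 12.7 kcal/mol at ωB97X-D/6-311+G(d,p).

The barrier speaks for one point of the path only. The two ends need numbers of their own, level by level. The reference comes first, with a -53.6 kcal/mol reaction energy between the separate, relaxed molecules of the two sides, in electronic energy at B3LYP-D3(BJ)/def2-SVP in the gas phase. The same two sides then show a -52.5 kcal/mol reaction energy between the separate, relaxed molecules of the two sides, in electronic energy at M06-2X/def2-TZVP//B3LYP-D3(BJ)/def2-SVP in the gas phase. Next stands a -58.9 kcal/mol reaction energy between the separate, relaxed molecules of the two sides, in electronic energy at PBE0-D3(BJ)/def2-TZVP//B3LYP-D3(BJ)/def2-SVP in the gas phase. The third single point brings a -58.5 kcal/mol reaction energy between the separate, relaxed molecules of the two sides, in electronic energy at ωB97M-V/def2-TZVP//B3LYP-D3(BJ)/def2-SVP in the gas phase. The one with its own basis set brings a -59.0 kcal/mol reaction energy between the separate, relaxed molecules of the two sides, in electronic energy at ωB97X-D/6-311+G(d,p)//B3LYP-D3(BJ)/def2-SVP in the gas phase.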